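A first thought on seeing the structures would go to the sulfur-oxygen single bond on the left, expected to be weak. The drawing in full is `C[S:9][O:7][C@@H:8](c1ccc(Br)cc1)[C:4]#[CH:3]>>C[S@@:9]([CH:3]=[C:4]=[CH:8]c1ccc(Br)cc1)=[O:7]`.

As drawn, from left to right, this step is a [2,3]-sigmatropic rearrangement of a propargylic sulfenate to an allenyl sulfoxide.

Read from the left, the methyl group sits on S9, S9 is bonded to O7, and O7 is bonded to C8. C8 carries one hydrogen and a phenyl ring with bromine in the para position, and it is joined to C4. C3-C4 is a triple bond, and C3 carries a hydrogen at the end of the chain. On the right, S9 is bonded to three atoms: the methyl carbon, C3 and O7. O7-S9 is drawn double there. The chain C3, C4, C8 is an allene, with C3-C4 and C4-C8 both drawn double, and C8 still bears the bromophenyl ring. The methyl group and the ring keep their own bonds throughout the drawing. C3-S9 forms and C8-O7 breaks. Traced around, the atoms S9, O7, C8, C4 and C3 make a chain whose two ends are joined by the new bond, so the reacting atoms form a ring of five atoms. C8 is a stereocentre on the left, and S9 is one on the right.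

The forecaster argued that the sulfur-oxygen bond of the product would be much stronger than the weak single bond of the reactant. The forecaster reasoned that this driving force should put the transition state on the reactant side of the path. It thought that the bromophenyl group on C8 would stabilise positive character at that carbon as C8-O7 loosened. The forecaster inferred that C3-S9 would be long at the transition state and that C8-O7 would be stretched only moderately. It thought that the unsubstituted terminal carbon C3 would keep the cyclic geometry accessible. The forecaster judged that the weak sulfur-oxygen bond and the aryl stabilisation would keep the barrier low. The forecaster concluded that the driving force and a partly dissociative character would make the transition state early.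

The calculation can now be taken up, beginning with the height of the step. Unless the sentence names something else, read every energy as electronic energy at ωB97X-D/def2-TZVP on geometries from B3LYP-D3(BJ)/def2-SVP in the gas phase and every barrier as measured from the reactant at its lowest located minimum. For this step, the calculation gives a barrier of 20.4 kcal/mol above the reactant at its lowest located minimum, in electronic energy at ωB97X-D/def2-TZVP//B3LYP-D3(BJ)/def2-SVP in the gas phase. The blind forecast of 16.0 kcal/mol for the barrier in electronic energy above the reactant at its lowest located minimum at ωB97X-D/def2-TZVP//B3LYP-D3(BJ)/def2-SVP in the gas phase was 4.4 kcal/mol too low. The step as a whole comes with a reaction energy that comes to -9.7 kcal/mol between the reactant and the product, each at its lowest located minimum, in electronic energy at ωB97X-D/def2-TZVP//B3LYP-D3(BJ)/def2-SVP in the gas phase.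

How far apart do the sulfur atom and the terminal carbon stand at the saddle point? The optimised structure has a C3-S9 distance of 2.58 Å at the transition state. The forecast of 2.45 Å for C3-S9 was 0.13 Å too short, which counts as a hit. The path ends with a C3-S9 distance of 1.85 Å at the product end of the path.

What of the bond that breaks? It offers two lengths, a C8-O7 distance of 1.43 Å at the reactant end of the path and a C8-O7 distance of 1.96 Å at the transition state. The forecast of 2.02 Å for C8-O7 was 0.06 Å too long, which counts as a hit.

How much bonding is present at the saddle point? By bond order is meant the Wiberg bond order in the IAO basis, by charge the IAO charge, at B3LYP-D3(BJ)/def2-SVP. The two bonds drawn as changing stand at C3-S9 with a bond order of 0.24 at the transition state and C8-O7 with a bond order of 0.43. Among the neighbouring bonds stand C4-C8 with a bond order of 1.31, O7-S9 with a bond order of 1.14 and C3-C4 with a bond order of 2.53.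

The atoms can be followed by charge as well. For the sulfur atom, the calculation sets S9 with a charge of 0.33 e at the reactant end of the path beside S9 with a charge of 0.62 e at the transition state. The oxygen atom appears as O7 with a charge of -0.50 e at the reactant end of the path and then as O7 with a charge of -0.65 e at the transition state. The terminal carbon appears as C3 with a charge of -0.21 e at the reactant end of the path and then as C3 with a charge of -0.22 e at the transition state.

How far has each bond travelled? C3-S9 has made 30% of its change in bond order. C8-O7 has made 55% of its change in bond order. The two forming and breaking bonds have made 42% of their change in bond order on average. At the transition state, C3-S9 is less advanced than C8-O7. Along the path the bonds change in one stage.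

There remains the position of the saddle point on the path. The blind forecast that the transition state would be early does not hold: the saddle point is central.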